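In `C[N-:5][N+:7]#[C:9]c1cccc(Cl)c1.N#CC[N:8]=[CH2:4]>>C[N:5]1[N:7]=[C:9](c2cccc(Cl)c2)[N:8](CC#N)[CH2:4]1` two new bonds have to be made, C9-N8 and N5-C4. N8-C4 drops to a single bond, and N7-C9 drops from a triple to a double bond. The drawing carries a cyanomethyl group on N8. The second member replaces `[CH2:4]=[N:8]CC#N` by `[CH2:4]=[N:8]C(F)(F)F`, with a trifluoromethyl group on N8, and keeps `C[N-:5][N+:7]#[C:9]c1cccc(Cl)c1` as it is. The change therefore sits directly on an atom that gains a bond: N8 is one end of C9-N8, and it is also bonded to C4, one end of N5-C4.

A sceptic wants three things known before saying anything about this swap. Does the barrier respond to it at all? Does C9-N8, the bond at the changed atom, look different at the transition state? And does N5-C4, one atom further off, respond too?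

The barrier comes from a calculation, and its terms need fixing: what follows is electronic energy at ωB97M-V/def2-TZVP on geometries from B3LYP-D3(BJ)/def2-SVP in the gas phase, with each barrier counted from the separated molecules, wherever nothing else is named. For the change of group itself, going from the trifluoromethyl member to the cyanomethyl member raises the barrier in electronic energy above the separated molecules at ωB97M-V/def2-TZVP//B3LYP-D3(BJ)/def2-SVP in the gas phase by 4.2 kcal/mol, from -3.4 kcal/mol to 0.8 kcal/mol.

A barrier alone leaves the geometry open. The next thing to know is the state of C9-N8, the bond that ends at the changed atom. In the optimised structures, C9-N8 at the transition state of the cyanomethyl member, 2.23 Å, is shorter than that bond at the transition state of the trifluoromethyl member, 2.40 Å. The same question goes to N5-C4, whose carbon end is bonded to N8. Here N5-C4 at the transition state of the trifluoromethyl member, 2.15 Å, is shorter than that bond at the transition state of the cyanomethyl member, 2.33 Å. Inside one structure, N5-C4 at the transition state of the trifluoromethyl member, 2.15 Å, is shorter than C9-N8, 2.40 Å. In the other, C9-N8 at the transition state of the cyanomethyl member, 2.23 Å, is shorter than N5-C4, 2.33 Å.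

A sceptic asks for a second measure beside distance, and bond orders are Wiberg bond orders in the IAO basis, at B3LYP-D3(BJ)/def2-SVP. How far has each bond come? In the trifluoromethyl structure, C9-N8 stands at 16% of its change in bond order at the transition state of the trifluoromethyl member, and N5-C4 stands at 29% of its change in bond order. In the cyanomethyl structure, C9-N8 stands at 21% of its change in bond order at the transition state of the cyanomethyl member, and N5-C4 stands at 22% of its change in bond order. N5-C4 and C9-N8 are about equally far along at the transition state of the cyanomethyl member. Across the pair, the share of its change in bond order that N5-C4 has made at the transition state of the cyanomethyl member, 22%, is smaller than that at the transition state of the trifluoromethyl member, 29%.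

Where on the path do the two saddle points stand? The transition state is early in both members. And where does the step end? The reaction energy in electronic energy between the separate, relaxed molecules of the two sides at ωB97M-V/def2-TZVP//B3LYP-D3(BJ)/def2-SVP in the gas phase for the trifluoromethyl member, -65.4 kcal/mol, and that for the cyanomethyl member, -66.1 kcal/mol, are about the same. As a check on the barrier, the barrier in electronic energy above the separated molecules at B3LYP-D3(BJ)/def2-SVP in the gas phase for the cyanomethyl member, -4.7 kcal/mol, is higher than that for the trifluoromethyl member, -7.2 kcal/mol.

Does the barrier go with the C9-N8 distance at the transition state in this pair?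

In this pair the lower barrier in electronic energy above the separated molecules at ωB97M-V/def2-TZVP//B3LYP-D3(BJ)/def2-SVP in the gas phase goes with the longer C9-N8 distance at the transition state.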